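The drawing comes first: `C/[CH:2]=[CH:4]\[CH:8]=[CH2:5].Fc1cccc([CH:3]=[O:7])c1>>C[C@@H:2]1[CH:4]=[CH:8][CH2:5][O:7][C@H:3]1c1cccc(F)c1`. C2 carries a methyl group. C5 is a bare methylene end. C3 is the aldehyde carbon, double-bonded to O7, and it carries a phenyl ring with fluorine in the meta position. C2-C3 forms and C5-O7 forms, so a ring of six atoms closes, with oxygen in it. C4-C8 rises to a double bond. C2-C4, C8-C5 and C3-O7 each drop to a single bond.

The step drawn here, read from left to right, is a hetero-Diels-Alder reaction of a diene with a heterodienophile.

What height should I look for? The forecaster reasoned that an aldehyde carbonyl would be a poor partner without a Lewis acid. It thought the meta fluorine would help little. It expected the methyl group on C2 to push the barrier up, since the diene would have to turn cisoid with that methyl on its inner side. The forecaster expected a barrier typical of an uncatalysed aldehyde cycloaddition. It judged that the step should run downhill, with pi bonds traded for sigma bonds. It reasoned that the gain should stay below that of an all-carbon cycloaddition, because a strong carbon-oxygen pi bond would be sacrificed and the new single bond would only partly repay it.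

Now I need a number. Here the level is ωB97M-V/def2-TZVP//B3LYP-D3(BJ)/def2-SVP in the gas phase, energies are told in electronic energy and a barrier is measured from the separated molecules, save where something else is named. The calculation gives a barrier of 29.0 kcal/mol above the separated molecules, in electronic energy at ωB97M-V/def2-TZVP//B3LYP-D3(BJ)/def2-SVP in the gas phase. On the height of the climb, the blind forecast of 34.0 kcal/mol for the barrier in electronic energy above the separated molecules at ωB97M-V/def2-TZVP//B3LYP-D3(BJ)/def2-SVP in the gas phase turned out 5.0 kcal/mol too high.

I commit to that saddle point and change the kind of energy. Zero-point energy is my first correction, and it brings a barrier of 31.0 kcal/mol above the separated molecules, in electronic energy with zero-point energy at ωB97M-V/def2-TZVP//B3LYP-D3(BJ)/def2-SVP in the gas phase. With enthalpy I have a barrier of 30.0 kcal/mol above the separated molecules, in enthalpy at ωB97M-V/def2-TZVP//B3LYP-D3(BJ)/def2-SVP in the gas phase. Free energy is the next kind, and I take a barrier of 44.8 kcal/mol above the separated molecules, in free energy (harmonic, 1 atm) at ωB97M-V/def2-TZVP//B3LYP-D3(BJ)/def2-SVP in the gas phase. The treatment of low modes gives a barrier of 45.5 kcal/mol above the separated molecules, in free energy (low modes after Grimme, 1 atm) at ωB97M-V/def2-TZVP//B3LYP-D3(BJ)/def2-SVP in the gas phase.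

The standard state of a free energy for dissolved species is the fixed reference concentration at which every species is counted. On that footing I get a barrier of 42.9 kcal/mol above the separated molecules, in free energy (harmonic, 1 M) at ωB97M-V/def2-TZVP//B3LYP-D3(BJ)/def2-SVP in the gas phase. With the low-mode treatment as well, I get a barrier of 43.6 kcal/mol above the separated molecules, in free energy (low modes after Grimme, 1 M) at ωB97M-V/def2-TZVP//B3LYP-D3(BJ)/def2-SVP in the gas phase.

Now I keep the geometries and change the method. Level after level on the same structures (the saddle point and the minima on both sides, from B3LYP-D3(BJ)/def2-SVP), the barrier in electronic energy above the separated molecules in the gas phase reads 24.2 kcal/mol at B3LYP-D3(BJ)/def2-SVP, 23.6 kcal/mol at B3LYP-D3(BJ)/6-31G(d), 21.9 kcal/mol at PBE0-D3(BJ)/def2-SVP, 24.7 kcal/mol at PBE0-D3(BJ)/def2-TZVP and 29.0 kcal/mol at ωB97M-V/def2-TZVP. I take the basis change first: in electronic energy in the gas phase, the change from B3LYP-D3(BJ)/def2-SVP to B3LYP-D3(BJ)/6-31G(d)//B3LYP-D3(BJ)/def2-SVP moves the barrier, counted from the separated molecules, by 0.6 kcal/mol: the two values count as about the same. Next, in electronic energy in the gas phase, the change from B3LYP-D3(BJ)/def2-SVP to PBE0-D3(BJ)/def2-SVP//B3LYP-D3(BJ)/def2-SVP lowers the barrier, counted from the separated molecules, by 2.3 kcal/mol. Last of these, in electronic energy in the gas phase, the change from B3LYP-D3(BJ)/def2-SVP to PBE0-D3(BJ)/def2-TZVP//B3LYP-D3(BJ)/def2-SVP moves the barrier, counted from the separated molecules, by 0.5 kcal/mol: the two values count as about the same.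

Solvent comes last. Two models of one solvent come up first. The barrier, counted from the separated molecules, rises by 1.6 kcal/mol on the way from the gas phase into a conductor-like polarizable continuum model of acetonitrile, at B3LYP-D3(BJ)/def2-SVP, in electronic energy, and the barrier, counted from the separated molecules, rises by 1.4 kcal/mol on the way from the gas phase into the SMD (solvation model based on density) continuum model of acetonitrile, at B3LYP-D3(BJ)/def2-SVP, in electronic energy. Two models of the other solvent come next. The barrier, counted from the separated molecules, moves by 0.9 kcal/mol on the way from the gas phase into a conductor-like polarizable continuum model of toluene, at B3LYP-D3(BJ)/def2-SVP, in electronic energy: the two values count as about the same, and the barrier, counted from the separated molecules, rises by 1.2 kcal/mol on the way from the gas phase into the SMD (solvation model based on density) continuum model of toluene, at B3LYP-D3(BJ)/def2-SVP, in electronic energy.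

Now to where the step leads. The path has a -20.5 kcal/mol reaction energy between the minima at the two ends of the path, in electronic energy at ωB97M-V/def2-TZVP//B3LYP-D3(BJ)/def2-SVP in the gas phase. It also carries a -16.4 kcal/mol reaction energy between the minima at the two ends of the path, in electronic energy at B3LYP-D3(BJ)/def2-SVP in the gas phase. The two sides show a -24.8 kcal/mol reaction energy between the separate, relaxed molecules of the two sides, in electronic energy at ωB97M-V/def2-TZVP//B3LYP-D3(BJ)/def2-SVP in the gas phase. The blind forecast of -15.0 kcal/mol for the reaction energy in electronic energy between the separate, relaxed molecules of the two sides at ωB97M-V/def2-TZVP//B3LYP-D3(BJ)/def2-SVP in the gas phase turned out 9.8 kcal/mol too high.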